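The reactant side is an open chain: a methyl ketone joined through one methylene group to a primary amide. The whole step as drawn is `C[C:1](=[O:9])[CH2:5][C:7](N)=O>>C[C:1]([O:9][C:7](N)=O)=[CH2:5]`. The carbamoyl carbon leaves the methylene carbon and ends on the ketone oxygen, giving an enol carbamate with a terminal methylene group. In labels, C5-C7 breaks and C7-O9 forms, and the reacting atoms form a ring of four atoms at the transition state.

Reactant end of the path, transition state, product end: in that order, the labelled atoms' IAO charges, at B3LYP-D3(BJ)/def2-SVP, in e: C7 0.44, 0.54, 0.58; C5 -0.35, -0.47, -0.36; C1 0.39, 0.36, 0.21; O9 -0.41, -0.43, -0.34. C5 is the methylene carbon that sits between the ketone carbon and the amide carbon in the chain, and C5 is more negative at the transition state than at either end of the path: by 0.12 e than at the reactant end, by 0.11 e than at the product end. Summed without regard to sign, the charge on the labelled atoms is larger at the transition state than at either end of the path.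

Bond by bond, the Wiberg order (IAO basis, at B3LYP-D3(BJ)/def2-SVP) at the reactant end of the path, the transition state, the product end: C7-O9 0.01, 0.42, 0.99; C5-C7 0.94, 0.37, 0.01; C5-C1 0.98, 1.34, 1.87; C1-O9 1.84, 1.40, 0.98. C7 is the amide carbon, still carrying its amino group and its own oxygen on both sides of the drawing, and it is the atom common to the old carbon-carbon bond and the new carbon-oxygen bond. For these two bonds, among the bonds that form or break the one furthest along at the transition state is C5-C7, which breaks, at 61% of its change in bond order; the one least far along is C7-O9, which forms, at 42%. Over the bonds that form or break (C7-O9 and C5-C7), and not over those that only change their order, the synchronicity at the transition state comes to 0.82; at 1 all of them would have gone through the same share of their change in bond order.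

Two of the changing bonds end at C5, the one to the departing amide carbon and the one to the ketone carbon C1. Reactant end of the path, transition state, product end: in that order, the sum of the Wiberg orders of the changing bonds that end at one atom: C5 (C5-C7 and C5-C1): 1.92, 1.71, 1.88, the transition state's the lowest of the three. Of every 100 labelled atoms, in the steps computed for this set as this one was, that have two or more changing bonds and are more negative at the transition state than at either end of the path, the sum of these bonds' orders is lowest at the transition state, by 0.10 or more against both ends, in 95, neither lowest nor highest by that much in 5, and highest in 0; C5 is one of the 95 with the lowest sum at the transition state.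

For moving the carbamoyl group from C5 to O9 through this ring of four atoms, the calculation finds a barrier of 68.5 kcal/mol in electronic energy above the minimum at the reactant end of the path at ωB97M-V/def2-TZVP//B3LYP-D3(BJ)/def2-SVP in the gas phase.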